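`C[c:2]1[n:9][n:6][n:1](-c2cccc(OC(F)(F)F)c2)[n:5]1`

Bonds to break: C2-N9 and N1-N6, in `C[c:2]1[n:9][n:6][n:1](-c2cccc(OC(F)(F)F)c2)[n:5]1>>C[C:2]#[N+:5][N-:1]c1cccc(OC(F)(F)F)c1.[N:9]#[N:6]`. Neither side of the arrow shows a new bond between atoms that started apart. Reading the labels round the ring gives C2, N9, N6, N1, N5 and back to C2: five ring atoms, one carbon and four nitrogens. C2 carries the methyl group. N1 carries the aryl ring, whose trifluoromethoxy group stands meta to N1. The two bonds to break flank the pair N9 and N6, and that pair departs as the second product, `N#N`, drawn with a triple bond. What stays behind is the chain C2, N5, N1, drawn in `C[C:2]#[N+:5][N-:1]c1cccc(OC(F)(F)F)c1` with a triple bond between C2 and N5, a formal plus on N5 and a formal minus on N1.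

As drawn, from left to right, this step is a loss of dinitrogen from a 2,5-disubstituted tetrazole to a nitrile imine.

Note to self, the open questions. How high does the saddle point stand above the reactant? How far does that number move when the same geometries go to other levels? How far does it move in a continuum solvent? And where does the path end?

Convention for these notes: unless something else is named, an energy here is an electronic energy at ωB97M-V/def2-TZVP on geometries from B3LYP-D3(BJ)/def2-SVP in the gas phase, and a barrier is counted from the minimum at the reactant end of the path. On that footing the step costs a barrier of 45.5 kcal/mol in electronic energy above the minimum at the reactant end of the path at ωB97M-V/def2-TZVP//B3LYP-D3(BJ)/def2-SVP in the gas phase.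

Now hold the geometries still and swap the level. On the geometries optimised at B3LYP-D3(BJ)/def2-SVP, the saddle point's and those of the minima on both sides, the barrier in electronic energy above the minimum at the reactant end of the path in the gas phase comes to 38.1 kcal/mol at B3LYP-D3(BJ)/def2-SVP, 37.6 kcal/mol at B3LYP-D3(BJ)/6-31G(d), 44.9 kcal/mol at ωB97X-D/6-311+G(d,p), 48.6 kcal/mol at ωB97X-D/def2-SVP and 45.5 kcal/mol at ωB97M-V/def2-TZVP.

The reference for the shifts is the level of the geometries. Start with one functional and a change of basis set: set against B3LYP-D3(BJ)/def2-SVP, B3LYP-D3(BJ)/6-31G(d)//B3LYP-D3(BJ)/def2-SVP moves the barrier, counted from the minimum at the reactant end of the path, by 0.5 kcal/mol, which counts as about the same, both in electronic energy in the gas phase. Keeping the basis set and changing the functional, set against B3LYP-D3(BJ)/def2-SVP, ωB97X-D/def2-SVP//B3LYP-D3(BJ)/def2-SVP raises the barrier, counted from the minimum at the reactant end of the path, by 10.5 kcal/mol, both in electronic energy in the gas phase. With both the functional and the basis set swapped, set against B3LYP-D3(BJ)/def2-SVP, ωB97X-D/6-311+G(d,p)//B3LYP-D3(BJ)/def2-SVP raises the barrier, counted from the minimum at the reactant end of the path, by 6.8 kcal/mol, both in electronic energy in the gas phase.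

Two solvents enter at the end, each through two continuum models. For the first solvent, going from the gas phase to a conductor-like polarizable continuum model of toluene at B3LYP-D3(BJ)/def2-SVP, in electronic energy, moves the barrier, counted from the minimum at the reactant end of the path, by 0.6 kcal/mol, which counts as about the same. In the other model of that solvent, going from the gas phase to the SMD (solvation model based on density) continuum model of toluene at B3LYP-D3(BJ)/def2-SVP, in electronic energy, raises the barrier, counted from the minimum at the reactant end of the path, by 1.2 kcal/mol. Turning to the second solvent, going from the gas phase to a conductor-like polarizable continuum model of acetonitrile at B3LYP-D3(BJ)/def2-SVP, in electronic energy, moves the barrier, counted from the minimum at the reactant end of the path, by 0.9 kcal/mol, which counts as about the same. Its other model completes the set: going from the gas phase to the SMD (solvation model based on density) continuum model of acetonitrile at B3LYP-D3(BJ)/def2-SVP, in electronic energy, raises the barrier, counted from the minimum at the reactant end of the path, by 1.6 kcal/mol.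

Where does the step lead? The step has a reaction energy in electronic energy between the minima at the two ends of the path at B3LYP-D3(BJ)/def2-SVP in the gas phase that comes to 16.8 kcal/mol. It also has a reaction energy in electronic energy between the minima at the two ends of the path at ωB97M-V/def2-TZVP//B3LYP-D3(BJ)/def2-SVP in the gas phase that comes to 18.3 kcal/mol.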